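A: Look at what sits on the reacting atoms in `C/[N:2]=[C:8](\c1ccc(C#N)cc1)[N:4]=[N+:9]=[N-:1]>>C[n:2]1[c:8](-c2ccc(C#N)cc2)[n:4][n:9][n:1]1`. N2 carries a methyl group and is drawn with a double bond to C8. C8 carries a phenyl ring, and that ring has a cyano group at the position opposite C8. The third substituent on C8 is the azide group, attached through N4, with N9 in the middle and N1 at the end.

B: So the carbon is an imine carbon with an azide on it. Which atoms are you watching?

A: Walk along the chain: N2, C8, N4, N9, N1. That makes five atoms, and both ends are nitrogen. N1 carries a formal minus charge and N9 a formal plus charge.

B: What does the right-hand side show?

A: A five-membered ring with four nitrogens and one carbon, a tetrazole, with no formal charges anywhere. The methyl group stands on a ring nitrogen and the cyanophenyl group on the ring carbon.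

B: Which new bond closes that ring?

A: N2-N1 forms. It is the one new bond of the step, and no bond breaks.

B: What happens to the drawn double bond between N2 and C8?

A: Write the ring with alternating bonds. N2-C8 drops to a single bond, C8-N4 rises to a double bond and N4-N9 drops to a single bond. N2 then has three single bonds, to the methyl group, to C8 and to N1.

B: And N9-N1?

A: That bond is drawn double on both sides of the arrow once the ring is written this way.

B: Does anything change on the periphery?

A: The methyl group, the phenyl ring and the cyano group are drawn alike on both sides of the arrow. One molecule goes to one molecule.

B: How high is the barrier to that ring closure?

A: Each number in a solvent rests on single points at the gas-phase geometries, in electronic energy at B3LYP-D3(BJ)/def2-SVP, and is set against the gas phase; the barrier is counted from the minimum at the reactant end of the path; up to 0.5 kcal/mol counts as about the same. The calculation gives the ring closure a barrier of 13.2 kcal/mol in the gas phase. In the conductor-like model acetonitrile lowers the barrier by 0.5 kcal/mol and toluene lowers it by 0.3 kcal/mol: both count as about the same as in the gas phase.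

B: In SMD acetonitrile lowers the barrier by 1.2 kcal/mol and toluene lowers it by 0.9 kcal/mol. For acetonitrile SMD leaves the barrier 0.7 kcal/mol below the conductor-like model's, the larger of the two gaps between the models.

A: By charge is meant the IAO charge. The labelled atoms are N2 with its methyl group, C8 with its phenyl ring, and the azide nitrogens N4, N9 and N1, and the bonds that change at them are N2-N1, C8-N4, N2-C8 and N4-N9 as drawn, and N9-N1 in its computed bond order only. The labelled atoms bear 0.24 e less charge, whatever its sign, at the transition state than at the reactant end of the path. Take the 7,221 steps computed alike whose labelled atoms bear over 0.10 e less charge, signs aside, at the transition state: in every 100 of them acetonitrile in the conductor-like model lowers the barrier in 31, leaves it about the same in 37 and raises it in 32; this step is among the 37 with about the same barrier; in SMD acetonitrile lowers this step's barrier.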